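Bonds to make and bonds to change, by label, all on this drawing: `C[C:1]#[N+:2][O-:5].CN(c1ccccc1)[C:7]#[N:4]>>CN(c1ccccc1)[c:7]1[o:5][n:2][c:1](C)[n:4]1`. The step drawn here, read from left to right, is a 1,3-dipolar cycloaddition of a nitrile oxide to a nitrile.

Two bonds form, C1-N4 and O5-C7, and neither exists in either reactant. Nothing drawn comes apart: each reacting atom keeps the reacting neighbour it had on the left. The left-hand molecule is a nitrile oxide, with a reacting chain of three atoms, C1, N2 and O5. C1 carries a methyl group, C1-N2 is drawn as a triple bond, N2 bears a formal positive charge, and O5, singly bonded to N2, bears a formal negative charge. The right-hand molecule is a nitrile as well. N4-C7 is drawn as a triple bond, N4 is terminal with nothing else on it, and C7 bears an amine nitrogen that carries a methyl group and a phenyl ring. That amine nitrogen and its two groups stand outside the list of changing bonds, and so does the methyl group on C1.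

The two ends of the chain each bond to one atom of the nitrile: C1 to N4, O5 to C7. This pairing places the amine nitrogen on the carbon that takes the oxygen. At the saddle point the reacting atoms C1, N2, O5, C7 and N4 form a ring of five atoms.

The product has no formal charges and carries a new five-membered ring, running C1, N2, O5, C7, N4 and back to C1. Read with localised bonds, that ring holds C1-N2 and N4-C7 as double bonds. C1 now bears the methyl group between N2 and N4, and C7 bears the amine nitrogen between O5 and N4.

In this class two molecules meet at the saddle point; level, geometries and harmonic frequencies: B3LYP-D3(BJ)/def2-SVP; ideal gases, 298.15 K, 1 atm each; barriers count from the separated molecules. A Gibbs free energy of activation adds to the electronic barrier the changes in zero-point energy, thermal enthalpy and, times minus the temperature, entropy. A correction of +12.1 kcal/mol leads from 8.6 kcal/mol in electronic energy to 20.7 kcal/mol in free energy. Two molecules become one unit at the saddle point, so free motion turns into vibration: the entropy term alone comes to +11.7 kcal/mol. Over 56 counted reactions of the class: a median of +12.7 kcal/mol, +11.7 kcal/mol to +13.6 kcal/mol for four in five; here it lies inside that range. Among these reactions a correction of +12.7 kcal/mol brought the electronic barrier to the one in free energy, within a margin of 1.0 kcal/mol, in at least four cases in five. Here: 8.6 kcal/mol plus 12.7 kcal/mol makes 21.3 kcal/mol, against 20.7 kcal/mol computed: 0.6 kcal/mol apart, inside the margin.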